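`FC(F)(F)c1cccc([C:3]2=[CH:5][CH2:6][N:9]=[N:2][CH2:1]2)c1`

An aryl group sits on C3, and methylene groups sit on N2 and N9, in the reaction `FC(F)(F)c1cccc([C:3]2=[CH:5][CH2:6][N:9]=[N:2][CH2:1]2)c1>>FC(F)(F)c1cccc([C:3]([CH:5]=[CH2:6])=[CH2:1])c1.[N:9]#[N:2]`. The step drawn here, read from left to right, is a retro-Diels-Alder loss of dinitrogen from a 3,6-dihydropyridazine to a diene. The reactant is a six-membered ring of four carbons and two nitrogens. Going round it from C3, the ring atoms run C5, C6, N9, N2 and C1, and C1 closes back onto C3. C3-C5 is a double bond and so is N2-N9; the remaining four ring bonds are single. C3 carries the aryl group and no hydrogen, and C5 carries one hydrogen. C1 and C6 are the two methylene carbons, each with two hydrogens. C1 is attached to C3 and C6 to C5, so each nitrogen is one atom removed from the carbon-carbon double bond. The aryl group is a benzene ring with a trifluoromethyl group meta to the carbon attached to C3; no substituent other than hydrogen sits on C1, C5 or C6. Two bonds break, C6-N9 and C1-N2, and each joins a methylene carbon to a nitrogen. No new connection between atoms appears, and every other change is one of bond order. C6-C5 rises to a double bond, C3-C1 rises to a double bond, C5-C3 drops to a single bond, and N2-N9 rises to a triple bond. The benzene ring and the trifluoromethyl group keep all their bonds. The products are `N#N` and the open-chain diene `[CH2:6]=[CH:5][C:3](=[CH2:1])c1cccc(C(F)(F)F)c1`, in which C1 and C6 are terminal methylene carbons and C3 bears the aryl group at an inner position of the chain. On geometries from B3LYP-D3(BJ)/def2-SVP throughout: electronic energies in the gas phase, with barriers from the reactant at its lowest located minimum. +2.9 kcal/mol: by so much this step's barrier moves from B3LYP-D3(BJ)/def2-SVP, 9.9 kcal/mol, to ωB97M-V/def2-TZVP, 12.8 kcal/mol. Over 326 steps of the class, computed alike, that change has a median of +3.3 kcal/mol; its middle eight tenths run from +2.5 kcal/mol to +4.4 kcal/mol: this step lies inside that span. Add the class's median to a barrier at B3LYP-D3(BJ)/def2-SVP: in eight of ten or more of these steps the sum lay within 1.1 kcal/mol of the barrier at ωB97M-V/def2-TZVP; on a next step of the class allow for as much. This step's own sum, 13.2 kcal/mol, misses its barrier at ωB97M-V/def2-TZVP by 0.4 kcal/mol: within the allowance.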